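Question: how high is the barrier for the ring contraction `C[C:8]1=[C:7](N)[C:4](=O)[CH:5]=C1>>C[C:8]1([C:7](N)=[C:4]=O)C=[CH:5]1`, and what does its transition state look like?

A forecaster was given only the two structures, the list of bonds that change, the level and the medium; no computed number was in view. The structures alone say this. The reactant `C[C:8]1=[C:7](N)[C:4](=O)[CH:5]=C1` is a five-membered ring that carries a methyl group on C8, an amino group on C7 and a carbonyl oxygen on C4. In the product `C[C:8]1([C:7](N)=[C:4]=O)C=[CH:5]1` the ring bond C4-C5 breaks and the bond C8-C5 forms, so C5 moves from C4 to C8 and a three-membered ring closes. C8 keeps its methyl group. In the drawn structures C7-C8 drops to a single bond, and C4-C7 rises to a double bond. The reacting atoms C4, C5, C7 and C8 form a ring of four atoms at the transition state.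

The forecaster reasoned that the product should lie above the reactant in energy. It reasoned that a conjugated dienone would be given up for a small unsaturated ring and a cumulated carbonyl unit. The amino and methyl groups were expected to compensate only in part. From an energy-consuming step the forecaster inferred that the transition state should look like the product. The forecaster pictured the migrating carbon as weakly bound to both partners on its way across, and it thought that a concerted shift of this kind would be disfavoured by orbital symmetry. The forecaster concluded that the barrier should be that of a thermal skeletal rearrangement of a small unsaturated ring.

Now to the calculation, geometry to begin with. The breaking bond starts from a C4-C5 distance of 1.48 Å at the reactant end of the path. The optimised saddle point has a C4-C5 distance of 2.14 Å at the transition state. The forecast of 2.15 Å for C4-C5 came out 0.01 Å too long, which counts as a hit. The new bond shows a C8-C5 distance of 1.75 Å, on the way to a C8-C5 distance of 1.51 Å at the product end of the path. For this distance, the blind forecast of 1.98 Å for C8-C5 at the transition state came out 0.23 Å too long.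

The next question is how far the bonding has changed at that point. As a convention, the charges are IAO charges and the bond orders are of Wiberg's kind, in the IAO basis, at B3LYP-D3(BJ)/def2-SVP. The saddle point has a C8-C5 bond order of 0.62 at the transition state and a C4-C5 bond order of 0.30. Counted as progress, on average the two forming and breaking bonds stand at 68% of their change in bond order. Concerning its place along the path, the blind forecast that the transition state would be late holds: the saddle point is late.

The energy remains. Throughout, the level is ωB97M-V/def2-TZVP//B3LYP-D3(BJ)/def2-SVP in the gas phase and the energies are given in electronic energy, unless something else is named; a barrier is counted from the minimum at the reactant end of the path. The climb to the saddle point is a barrier in electronic energy above the minimum at the reactant end of the path at ωB97M-V/def2-TZVP//B3LYP-D3(BJ)/def2-SVP in the gas phase that comes to 87.0 kcal/mol. On that height, the blind forecast of 56.0 kcal/mol for the barrier in electronic energy above the minimum at the reactant end of the path at ωB97M-V/def2-TZVP//B3LYP-D3(BJ)/def2-SVP in the gas phase came out 31.0 kcal/mol too low.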